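`[RhH2+:8]<-1<-2(<-[P:1](C)(C)c3ccccc3[P:5]2(C)C)(<-[CH2:4]=[CH:7]1c1[n:6]cnc2n(cnc21)Cc1ccccc1)<-[OH:3]C`

What stays put on both sides: the chelate ring through P1 and P5, the unnamed hydride on Rh8, the methanol with its H3, and the benzyl group on the fused ring system, where a six-membered ring shares an edge with a five-membered one. Here is the step: `[RhH2+:8]<-1<-2(<-[P:1](C)(C)c3ccccc3[P:5]2(C)C)(<-[CH2:4]=[CH:7]1c1[n:6]cnc2n(cnc21)Cc1ccccc1)<-[OH:3]C>>[RhH+:8]<-1(<-[OH:3]C)(<-[P:1](c2c(cccc2)[P:5]1(C)C)(C)C)[C@@H:7](c1c2c(nc[n:6]1)n(Cc1ccccc1)cn2)[CH3:4]`. The change drawn is an insertion of an alkene into one rhodium-hydrogen bond of a cationic dihydride. At the start Rh8 holds bis(dimethylphosphino)benzene and methanol. The alkene C4-C7 carries the fused rings through C7, which sits on the ring carbon beside N6. The neural network potential OrbMol v2 gave the geometries and energies. C4-H8 forms, and Rh8-H8 and Rh8-C4 pass into an agostic contact. In the end drawing C7 is on Rh8 by a single link, and C4 is a methyl group with the former H8 among its hydrogens.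

Does the alkene have to turn before H8 can reach C4? The alkene starts lined up with the bond from Rh8 to H8, so no turn is in the barrier. What becomes of the contact between H3 and N6 along the way? H3···N6 stays at 1.7 Å throughout. Does the end drawing tell the whole story of H8? The drawing leaves it out, but at the end H8 and C4 are still held by Rh8, an agostic contact.

Now the lengths around the moving hydrogen. Rh8-H8 moves from 1.58 Å in the reactant form to 1.64 Å at the transition state and to 1.89 Å in the product form. Rh8-C4 goes from 2.23 Å through 2.23 Å at the saddle to 2.35 Å. In the product form C4-H8 measures 1.17 Å. The saddle-point length of C4-H8 is left out, as the method fixes it less well. Next, the alkene and the carbon that stays on the metal. C7-C4 passes from 1.38 Å in the reactant form to 1.43 Å at the saddle and to 1.50 Å in the product form. Rh8-C7 moves from 2.17 Å in the transition state to 2.09 Å in the product form. Then the two phosphorus atoms. Rh8-P1 runs from 2.35 Å through 2.30 Å in the transition structure to 2.21 Å. At the saddle point Rh8-P5 reads 2.29 Å; it is 2.25 Å in the reactant form and 2.33 Å in the product form.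

On to the energies. OrbMol v2 aims to copy ωB97M-V/def2-TZVPD, and a small network trained at this level on similar steps corrected the electronic energies. The system is a cation with one charge, computed without a counterion. The scale is gas-phase electronic energy, from the starting minimum. The step takes a climb of 3.4 kcal/mol to the saddle point. The barrier belongs to one initial conformer. Counted from the start, the final form is 3.0 kcal/mol lower. One caveat for my notes: the electronic energies include no zero-point energy, while a hydrogen moves in this step. Forms with the ligands rearranged were not computed. Only this one step of the cycle was calculated.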